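Look at what is drawn in the two reactants, `C/[N:6]=[N:9]/[C:4](=O)[OH:8]` and `C/[N:6]=[N:9]/[C:4](=O)[O:8]O`. In each, a methyl group sits on N6, N6 is double-bonded to N9, and N9 carries the carbonyl carbon C4, which holds O8. What differs? Only the group on O8: a hydrogen in the hydrogen member, a hydroxy group in the hydroxy member. Now read the reaction, `C/[N:6]=[N:9]/[C:4](=O)[OH:8]>>C[N:6]1[N:9]([OH:8])[C:4]1=O`. C4-N6 forms, O8-N9 forms, C4-O8 breaks and N9-N6 drops to a single bond. The product has a three-membered ring of C4, N6 and N9. So the changed group sits on an atom that loses one bond and gains another.

What would you predict from that? The forecaster reasoned that an oxygen bound to a second oxygen would hold its bond to carbon less firmly than a plain hydroxyl oxygen. It expected the lone pairs next door to make that oxygen readier to reach for the nitrogen. The forecaster concluded that these effects should give the hydroxy member the lower barrier, and it guessed a width for the gap as well.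

For the energies, barriers are counted from the minimum at the reactant end of the path; unless something else is named they are given in electronic energy, in the gas phase, at ωB97M-V/def2-TZVP//B3LYP-D3(BJ)/def2-SVP. The blind forecast that the hydroxy member would have the lower barrier holds: the barrier in electronic energy above the minimum at the reactant end of the path at ωB97M-V/def2-TZVP//B3LYP-D3(BJ)/def2-SVP in the gas phase for the hydroxy member, 82.6 kcal/mol, is lower than that for the hydrogen member, 91.7 kcal/mol. As for the width of the gap, the blind forecast of 3.0 kcal/mol for the gap by which the hydroxy member would lie below the other, both barriers taken in electronic energy above the minimum at the reactant end of the path at ωB97M-V/def2-TZVP//B3LYP-D3(BJ)/def2-SVP in the gas phase, came out 6.1 kcal/mol too small. Going from one member to the other, the barrier in electronic energy above the minimum at the reactant end of the path at ωB97M-V/def2-TZVP//B3LYP-D3(BJ)/def2-SVP in the gas phase of the hydroxy member lies 9.1 kcal/mol below that of the hydrogen member.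

What do you find at the two transition states? By bond order is meant the Wiberg bond order in the IAO basis, by charge the IAO charge, at B3LYP-D3(BJ)/def2-SVP. You changed the group on O8, and the new bond at that atom is O8-N9. Set it against C4-N6. At the transition state of the hydrogen member, C4-N6 is further along than O8-N9. At the transition state of the hydroxy member, O8-N9 is less advanced than C4-N6. The other bond on O8 is C4-O8. For the hydroxy member the calculation places it against both new bonds: at the transition state of the hydroxy member, C4-O8 is further along than O8-N9, and C4-N6 and C4-O8 are about equally far along at the transition state of the hydroxy member.

Which charges sit at the two ends of O8-N9? The charge on O8 at the transition state of the hydroxy member, -0.29 e, is more positive than that at the transition state of the hydrogen member, -0.54 e. At the other end, the charge on N9 at the transition state of the hydroxy member, -0.10 e, is more negative than that at the transition state of the hydrogen member, -0.07 e. How evenly do the bonds change? The synchronicity at the transition state of the hydroxy member, 0.82, is smaller than that at the transition state of the hydrogen member, 0.89. Turn to what remains: the two members are about the same in the mean share of their change in bond order that the three forming and breaking bonds have made, the charge on C4 and the charge on N6, all at the transition state. Where on the path do the transition states stand? The transition state is late in both members. And where does the step end? The reaction energy in electronic energy between the minima at the two ends of the path at ωB97M-V/def2-TZVP//B3LYP-D3(BJ)/def2-SVP in the gas phase for the hydroxy member, 53.8 kcal/mol, is lower than that for the hydrogen member, 61.4 kcal/mol.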